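Which bonds have to be made and broken in `CO/[CH:2]=[CH:6]/[CH:5]=[CH2:4].CCOC(=O)[C:1]#[CH:7]>>CCOC(=O)[C:1]1=[CH:7][CH2:4][CH:5]=[CH:6][C@@H:2]1OC`, and what stands on each side?

As drawn, from left to right, this step is a Diels-Alder reaction with an alkyne as the dienophile. Turning an acyl group about its bond to the alkyne carbon can give more than one saddle point, and only one of them is given here, so its barrier is not shown to be the lowest; in a check of twelve reactions of ester and ketone alkynes (b3lyp-d3bj with def2-svp, three starts each, one group turned) two or three were found, the next about as high as the lowest on ten.

Two carbon-carbon bonds are new on the product side: C4-C7 and C2-C1. They join the ends of the diene chain, C4 and C2, to the two alkyne carbons, C7 and C1. No single bond is broken; the losses lie in the multiple bonds. C2-C6 drops to a single bond, C4-C5 drops to a single bond, and C5-C6 rises to a double bond. C7-C1, a triple bond in the alkyne, is a double bond in the product.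

On the left, `[CH2:4]=[CH:5]/[CH:6]=[CH:2]/OC` is a butadiene chain with a methoxy group and one hydrogen on C2 and a methylene end at C4. Its partner `[CH:7]#[C:1]C(=O)OCC` is an alkyne with an ethyl ester group on C1 and one hydrogen on C7. On the right, `CCOC(=O)[C:1]1=[CH:7][CH2:4][CH:5]=[CH:6][C@@H:2]1OC` is a six-membered carbon ring with double bonds at C1-C7 and C5-C6. C4 is a ring methylene between C7 and C5. C2 bears the methoxy group and one hydrogen and is drawn as a stereocentre, next to C1, which bears the ester group.

One set of geometries, optimised at B3LYP-D3(BJ)/def2-SVP, serves both levels; electronic energies in the gas phase are used throughout; reaction energies are differences between the separate, relaxed molecules of the two sides. This step's reaction energy is -61.8 kcal/mol at M06-2X/def2-TZVP and -65.2 kcal/mol at ωB97M-V/def2-TZVP: the reaction energy shifts by -3.4 kcal/mol. In this class, with 393 steps counted, the median shift is -3.6 kcal/mol, with eight of ten between -4.7 kcal/mol and -2.4 kcal/mol; this step is among those counted and lies inside that span. As to a further step of the class, the class's rule gives that step's reaction energy at ωB97M-V/def2-TZVP as the one at M06-2X/def2-TZVP less 3.6 kcal/mol, allowing 1.2 kcal/mol, that span's farthest reach from its median; it is the shift's spread that the margin measures: how near either level comes to the true value is another matter. On this step: -61.8 kcal/mol less 3.6 kcal/mol gives -65.4 kcal/mol; the value computed at ωB97M-V/def2-TZVP is -65.2 kcal/mol, 0.2 kcal/mol away, inside the margin; taken over unchanged, the value at M06-2X/def2-TZVP would lie 3.4 kcal/mol from the one at ωB97M-V/def2-TZVP.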